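In the reactant of `C[S:1][O:6][C@@H:7](C)[C:3]#[C:8]c1c(F)c(F)c(F)c(F)c1F>>C[S@@:1](=[O:6])[C:8](c1c(F)c(F)c(F)c(F)c1F)=[C:3]=[CH:7]C`, S1 carries a methyl group and is joined through O6 to C7. C7 bears a methyl group and a hydrogen, and it is bonded to C3, one end of the triple bond. The other end, C8, carries a phenyl ring with five fluorine atoms. In the product, S1 still holds its methyl group, O6 has stayed on S1, and C8 keeps the fluorinated ring. C7 keeps its methyl group and its hydrogen.

The step drawn here, read from left to right, is a [2,3]-sigmatropic rearrangement of a propargylic sulfenate to an allenyl sulfoxide.

The drawing settles the bookkeeping. C8-S1 forms and C7-O6 breaks. C3-C7 rises to a double bond, O6-S1 rises to a double bond, and the triple bond C8-C3 drops to a double bond. At the saddle point, S1, O6, C7, C3 and C8 form a ring of five atoms.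

The saddle point and the minima on both sides were optimised at B3LYP-D3(BJ)/def2-SVP, and each further level in this discussion is a single point on those structures. What remains open is numerical. How high is this saddle point at the level of its own geometry, and what does each single point assign to it?

Here the level is B3LYP-D3(BJ)/def2-SVP in the gas phase, energies are told in electronic energy and a barrier is measured from the reactant at its lowest located minimum, save where something else is named. The geometry's own level yields a barrier of 21.3 kcal/mol in electronic energy above the reactant at its lowest located minimum at B3LYP-D3(BJ)/def2-SVP in the gas phase. The first single point returns a barrier of 28.1 kcal/mol in electronic energy above the reactant at its lowest located minimum at M06-2X/6-31G(d)//B3LYP-D3(BJ)/def2-SVP in the gas phase. The second single point returns a barrier of 23.9 kcal/mol in electronic energy above the reactant at its lowest located minimum at ωB97M-V/def2-TZVP//B3LYP-D3(BJ)/def2-SVP in the gas phase.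

What separates the two ends of the step? The geometry's own level assigns a 9.6 kcal/mol reaction energy in electronic energy between the reactant and the product, each at its lowest located minimum at B3LYP-D3(BJ)/def2-SVP in the gas phase. The first single point assigns a 13.0 kcal/mol reaction energy in electronic energy between the reactant and the product, each at its lowest located minimum at M06-2X/6-31G(d)//B3LYP-D3(BJ)/def2-SVP in the gas phase. The second single point assigns a 0.0 kcal/mol reaction energy in electronic energy between the reactant and the product, each at its lowest located minimum at ωB97M-V/def2-TZVP//B3LYP-D3(BJ)/def2-SVP in the gas phase.

How far does each single point lie from the barrier at the geometry's own level? For the first of them, from B3LYP-D3(BJ)/def2-SVP to M06-2X/6-31G(d)//B3LYP-D3(BJ)/def2-SVP the barrier, counted from the reactant at its lowest located minimum, rises by 6.8 kcal/mol; both barriers are in electronic energy in the gas phase. For the second, from B3LYP-D3(BJ)/def2-SVP to ωB97M-V/def2-TZVP//B3LYP-D3(BJ)/def2-SVP the barrier, counted from the reactant at its lowest located minimum, rises by 2.6 kcal/mol; both barriers are in electronic energy in the gas phase.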